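For the step `C=CC[N+:4](=[CH2:1])[O-:3].CC(C)[C:2]#[CH:8]>>C=CC[N:4]1[CH2:1][C:2](C(C)C)=[CH:8][O:3]1`, which bonds change at the reacting atoms, and how high is the barrier?

The nitrone carries an allyl group on its nitrogen N4, and N4 also holds the oxygen O3 and the methylene carbon C1. C1 bears two hydrogens and no other substituent. As drawn, N4 has a formal positive charge and O3 a formal negative charge, with a double bond between C1 and N4 and a single bond between N4 and O3. The alkyne is a terminal one: C8 bears a hydrogen, and C2 bears an isopropyl group. The chain C1, N4, O3 has two ends, C1 and O3, and these are the atoms that meet the alkyne at C2 and C8. A chain with two different ends and a terminal alkyne allow two pairings, and the product as drawn shows the one taken here: C1 is bonded to C2, the carbon with the isopropyl group, and O3 is bonded to C8, the carbon with the hydrogen. C1-C2 forms and O3-C8 forms in the same step. With these two new bonds, C1-N4 drops to a single bond and C2-C8 drops to a double bond. N4-O3 is drawn as a single bond on both sides. The formal charges on N4 and O3 are gone in the product. The product holds a five-membered ring of N4, C1, C2, C8 and O3, with a double bond between C2 and C8. The isopropyl group stands on C2 next to the ring methylene C1, and C8 keeps its hydrogen beside O3. The allyl group remains on N4, and its carbon-carbon double bond takes no part in the change. At the transition state the reacting atoms form a ring of five atoms.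

No structure was relaxed in a solvent: each number there rests on single points at the gas-phase geometries and is set against the gas phase; energies are electronic, at B3LYP-D3(BJ)/def2-SVP, the barrier counted from the complex of the two partners; 0.5 kcal/mol or less counts as about the same. The calculation gives this step a barrier of 16.1 kcal/mol in the gas phase. For acetonitrile, the conductor-like model raises the barrier by 2.1 kcal/mol; SMD raises it by 1.9 kcal/mol. For toluene, the conductor-like model raises the barrier by 1.1 kcal/mol; SMD raises it by 1.1 kcal/mol. Of the two solvents in the conductor-like model, acetonitrile gives the higher barrier, by 1.0 kcal/mol. By charge is meant the IAO charge. The labelled atoms are the methylene carbon C1, the oxygen O3 and the nitrogen N4 of the nitrone and the alkyne carbons C2 and C8; C1-C2 and O3-C8 form, while C1-N4 drops to a single bond and C2-C8 drops to a double bond. The labelled atoms bear 0.28 e less charge, whatever its sign, at the transition state than at the reactant end of the path. Of every 100 of the 7,221 steps computed alike whose labelled atoms bear over 0.10 e less charge, signs aside, at the transition state, acetonitrile in the conductor-like model lowers the barrier in 31, leaves it about the same in 37 and raises it in 32: this step is one of the 32 with the higher barrier; in SMD acetonitrile raises this step's barrier.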